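`COc1ccc[nH:5][c:1]1=[O:9].[OH2:7]`

On the left of the drawing, N5 carries H5, its ring neighbour C1 carries the carbonyl oxygen O9, and the ring carbon on the other side of C1 carries a methoxy group. The other reactant is plain water. The whole change as drawn is `COc1ccc[nH:5][c:1]1=[O:9].[OH2:7]>>COc1ccc[n:5][c:1]1[OH:9].[OH2:7]`. On the right, the former H7 sits on O9, the former H5 sits on O7, and N5 has no hydrogen left. As drawn, from left to right, this step is a tautomerisation by a 1,3-proton shift over one relay molecule. Partner A is `COc1ccc[nH:5][c:1]1=[O:9]`, which bears C1, H5, N5 and O9, and partner B is `[OH2:7]`, which bears H7 and O7.

Two bonds form, H5-O7 and O9-H7, and two break, H5-N5 and O7-H7. C1-O9 drops to a single bond. Partner B both gives a hydrogen and takes one. That leaves three practical questions. How stretched are these four bonds at the top of the climb? Does partner B pass H7 to O9 while it is still picking up H5, or does one transfer run ahead of the other? Where between reactant and product does the saddle point lie?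

The optimised structure has H5-O7 at 1.32 Å and O9-H7 at 1.10 Å and H5-N5 at 1.21 Å and O7-H7 at 1.38 Å at the transition state. For scale, partners A and B begin with H5-N5 measuring 1.02 Å at the reactant end of the path and O7-H7 measuring 0.99 Å. The products end with H5-O7 measuring 0.99 Å at the product end of the path and O9-H7 measuring 0.99 Å.

Lengths alone give no percentage of progress, so bond orders come in next. The bond orders are of Wiberg's kind, in the IAO basis, at B3LYP-D3(BJ)/ma-def2-SVP (with p functions on hydrogen). Taking the hydrogen H7 on its way to O9, O9-H7 stands at 69% of its change in bond order at the transition state, and O7-H7 stands at 67% of its change in bond order. Along the path O9-H7 and O7-H7 change together. On the other hydrogen, H5-O7 stands at 44% of its change in bond order at the transition state, and H5-N5 stands at 42% of its change in bond order. Comparing the two bonds at O7, at the transition state, H5-O7 is less advanced than O7-H7. The four forming and breaking bonds have made 56% of their change in bond order on average at the transition state, and the transition state is central. Along the path the bonds change in one stage, with a synchronicity of 0.85 at the transition state.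

Which bonds do the stretching as the structure crosses the top? The saddle point has a single imaginary frequency of 1178i cm-1. Of the stretching of the four forming and breaking bonds in the imaginary mode, H5-O7 makes up 45%, and of the stretching of the four forming and breaking bonds in the imaginary mode, H5-N5 makes up 34%.

Now the price of all this. The level here is ωB97M-V/def2-TZVP//B3LYP-D3(BJ)/ma-def2-SVP (with p functions on hydrogen) in a conductor-like polarizable continuum model of water and the kind of energy electronic energy, save where another is named; a barrier is measured from the separated molecules; the geometries were optimised in that medium too. The calculation gives a barrier in electronic energy above the separated molecules at ωB97M-V/def2-TZVP//B3LYP-D3(BJ)/ma-def2-SVP (with p functions on hydrogen) in a conductor-like polarizable continuum model of water that comes to 11.9 kcal/mol. What does it cost to bend each partner into shape, and what comes back from their contact? The 18.3 kcal/mol of electronic energy to distort partner A, the 46.2 kcal/mol of electronic energy to distort partner B and the electronic interaction energy of -54.3 kcal/mol between them add up to the barrier of 10.2 kcal/mol in electronic energy above the separated molecules at B3LYP-D3(BJ)/ma-def2-SVP (with p functions on hydrogen) in a conductor-like polarizable continuum model of water. And where does the step end? For the whole change from left to right, the model arrives at a reaction energy in electronic energy between the separate, relaxed molecules of the two sides at ωB97M-V/def2-TZVP//B3LYP-D3(BJ)/ma-def2-SVP (with p functions on hydrogen) in a conductor-like polarizable continuum model of water that comes to 5.1 kcal/mol.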